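A: Begin with what the forecaster could see. It had the two drawn structures, `C[C:2](C)=[N:1][N:9]=[C:4](N)N` and `CC1(C)N2N1C2(N)N`, the bonds that change, the method and the medium. It had no energy, no length and no bond order from any calculation.

B: And what do the drawings alone say?

A: The reactant is an open chain. C2 carries two methyl groups and is doubly bonded to N1. N1 is singly bonded to N9. N9 is doubly bonded to C4, which carries two amino groups. In the product C4-N1 forms and C2-N9 forms. C2-N1 drops to a single bond, and C4-N9 drops to a single bond. The result is two three-membered rings that share the nitrogen-nitrogen bond.

B: How did the forecaster get from there to a barrier?

A: The forecaster pictured two double bonds adding across each other within one molecule. It reasoned that such an addition should have no easy path. The forecaster expected the product to lie high above the reactant, so it expected a very high barrier. It thought that the barrier would be set by how much of the product's cost is already paid at the saddle point.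

B: And the position of the saddle point?

A: The forecaster argued that a reaction so costly in energy should have a transition state lying toward the product side.

B: What about the two new bonds?

A: The forecaster judged C2 to be the better acceptor of the two carbons. It reasoned that the amino groups would push electron density into C4. It therefore expected C2-N9 to be the shorter contact at the transition state, and it expected C4-N1 to be still long there.

B: Now the calculation. Geometry before energy, please.

A: At the saddle point the reacting atoms form a ring of four atoms. The optimised structure has C4-N1 at 1.56 Å at the transition state. On that contact, the forecast of 2.05 Å for C4-N1 is 0.49 Å longer than the calculated value.

B: And the other new bond?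

A: The same structure shows C2-N9 at 2.09 Å. The forecast of 1.75 Å for C2-N9 is 0.34 Å shorter than the calculated value. For reference, the closed product has C4-N1 at 1.46 Å at the product end of the path and C2-N9 at 1.46 Å.

B: Lengths are one measure. What do the bond orders say?

A: A convention to begin with: the bond orders are of Wiberg's kind, in the IAO basis and the charges are IAO charges, at B3LYP-D3(BJ)/def2-SVP. With that settled, C4-N1 has covered 79% of the way to its product bond order at the transition state, and C2-N9 has covered 41% of the way to its product bond order. The other two bonds of the ring appear as C4-N9 with a bond order of 1.12 and C2-N1 with a bond order of 1.36.

B: Is there one figure for both new bonds?

A: Yes: the two forming bonds have made 60% of their change in bond order on average. As to where the saddle point lies, the blind forecast that the transition state would be late holds: the saddle point is late.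

B: Is there any intermediate on the way?

A: In the calculation the path has a single stage.

B: Then the energies. Under which convention?

A: For everything that comes now, the level is ωB97M-V/def2-TZVP//B3LYP-D3(BJ)/def2-SVP in the gas phase and the energies are given in electronic energy, unless something else is named; a barrier is counted from the minimum at the reactant end of the path. The closure comes with a 49.8 kcal/mol reaction energy in electronic energy between the minima at the two ends of the path at ωB97M-V/def2-TZVP//B3LYP-D3(BJ)/def2-SVP in the gas phase.

B: And how high is the climb?

A: The calculation finds a barrier of 86.0 kcal/mol in electronic energy above the minimum at the reactant end of the path at ωB97M-V/def2-TZVP//B3LYP-D3(BJ)/def2-SVP in the gas phase. For this height, the blind forecast of 65.0 kcal/mol for the barrier in electronic energy above the minimum at the reactant end of the path at ωB97M-V/def2-TZVP//B3LYP-D3(BJ)/def2-SVP in the gas phase lies 21.0 kcal/mol under the calculated value.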